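Student: When someone quotes "the barrier" of this rearrangement, which number do they mean?

Tutor: Begin with the ring of atoms in which the bonds change. In `C=[C:4]=[CH:2][CH2:3][CH2:8][CH:9]=[CH2:7]` six carbons take part: C4, C2, C3, C8, C9 and C7. C4 is the central carbon of the allene, C2 its inner end, C3 and C8 are the two methylene groups of the tether, and C9 and C7 make up the terminal alkene. At the transition state these six atoms form a ring in a chair shape.

Now read the changes off the drawing. C4-C7 forms. C3-C8 breaks. C2-C3 rises to a double bond, and so does C8-C9. C4-C2 drops to a single bond, and C9-C7 drops to a single bond as well. The outer methylene carbon of the allene keeps its double bond to C4 and stays outside the ring. What comes out is `C=[C:4]([CH:2]=[CH2:3])[CH2:7][CH:9]=[CH2:8]`, a chain in which C4 carries a vinyl group on one side and an allyl group on the other.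

That is one saddle point between one reactant and one product. How high does it stand? And does the answer depend on who asks, meaning on the method used to evaluate the energy of that fixed geometry?

A convention is needed before any value makes sense: what follows is electronic energy at ωB97M-V/def2-TZVP on geometries from B3LYP-D3(BJ)/def2-SVP in the gas phase wherever nothing else is named, with each barrier counted from the reactant at its lowest located minimum. Under that convention the calculation gives a barrier of 35.4 kcal/mol in electronic energy above the reactant at its lowest located minimum at ωB97M-V/def2-TZVP//B3LYP-D3(BJ)/def2-SVP in the gas phase.

What do other methods say for the very same structure? The calculation finds that on this one geometry the barrier in electronic energy above the reactant at its lowest located minimum in the gas phase comes to 29.9 kcal/mol at B3LYP-D3(BJ)/def2-SVP, 32.9 kcal/mol at M06-2X/def2-SVP, 33.9 kcal/mol at M06-2X/def2-TZVP, 28.4 kcal/mol at PBE0-D3(BJ)/def2-TZVP and 35.4 kcal/mol at ωB97M-V/def2-TZVP.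

Each of these can be set against the method that produced the geometry. The calculation shows that going from B3LYP-D3(BJ)/def2-SVP to M06-2X/def2-SVP//B3LYP-D3(BJ)/def2-SVP, in electronic energy in the gas phase, raises the barrier by 3.0 kcal/mol. With the other basis set for that functional, going from B3LYP-D3(BJ)/def2-SVP to M06-2X/def2-TZVP//B3LYP-D3(BJ)/def2-SVP, in electronic energy in the gas phase, raises the barrier by 3.9 kcal/mol. For the third functional, going from B3LYP-D3(BJ)/def2-SVP to PBE0-D3(BJ)/def2-TZVP//B3LYP-D3(BJ)/def2-SVP, in electronic energy in the gas phase, lowers the barrier by 1.5 kcal/mol.

What is left is the surrounding medium, treated as a continuum. For acetonitrile, going from the gas phase to a conductor-like polarizable continuum model of acetonitrile at B3LYP-D3(BJ)/def2-SVP, in electronic energy, moves the barrier by 0.1 kcal/mol, which counts as about the same, and going from the gas phase to the SMD (solvation model based on density) continuum model of acetonitrile at B3LYP-D3(BJ)/def2-SVP, in electronic energy, moves the barrier by 0.7 kcal/mol, which counts as about the same. For toluene, going from the gas phase to a conductor-like polarizable continuum model of toluene at B3LYP-D3(BJ)/def2-SVP, in electronic energy, moves the barrier by 0.0 kcal/mol, which counts as about the same, and going from the gas phase to the SMD (solvation model based on density) continuum model of toluene at B3LYP-D3(BJ)/def2-SVP, in electronic energy, moves the barrier by 0.5 kcal/mol, which counts as about the same.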